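I start with what is drawn. The alkene is `C[C:7](C)=[CH2:4]`. Its double bond joins C7 and C4. C7 carries two methyl groups, and C4 carries two hydrogens. The other partner is `[H]/[N:3]=[C:2](\C)O`. Its double bond joins C2 and N3. C2 carries a hydroxyl group and a methyl group, and N3 carries one hydrogen.

Two ways of joining these partners are on the table. Channel 1 is drawn as `C[C:7](C)=[CH2:4].[H]/[N:3]=[C:2](\C)O>>C[C:7]1(C)[NH:3][C:2](C)(O)[CH2:4]1`. Two bonds form here, C2-C4 and N3-C7. C7-C4 drops to a single bond, and C2-N3 drops to a single bond. The product `C[C:7]1(C)[CH2:4][C:2](C)(O)[NH:3]1` is one molecule with a four-membered ring. In that product, C7 keeps its two methyl groups and C2 keeps its methyl and hydroxyl groups.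

Channel 2 is drawn as `C[C:7](C)=[CH2:4].[H]/[N:3]=[C:2](/O)[CH3:6]>>C[C:7](C)([NH:3][C:2](O)=[CH2:6])[CH3:4]`. Now the methyl group on C2 takes part. Its carbon is C6, and one of its hydrogens is H6. C7-N3 forms, C4-H6 forms, and C6-H6 breaks. C2-C6 rises to a double bond. N3-C2 and C7-C4 each drop to a single bond. In the product `[CH2:6]=[C:2](O)[NH:3][C:7](C)(C)[CH3:4]`, C7 carries N3 and three methyl groups, one of them being C4. C6 is the terminal carbon of a double bond to C2.

I compare the two drawings. Both make a bond between N3 and C7. That much is shared. They part at C4. In channel 1, C4 gets C2. In channel 2, C4 gets H6.

Before any number, I ask what the structures alone would suggest. The forecaster reasoned that neither partner was strongly activated. It reasoned that both barriers would be high. The forecaster judged that channel 1 would have an orbitally mismatched four-centre transition state. The forecaster thought that the six-membered cyclic transition state of channel 2 would be considerably easier. The forecaster argued that the tertiary carbon C7 could stabilise partial positive charge. The forecaster reasoned that the hydroxyl group on C2 would donate electrons into the new carbon-carbon double bond. It judged that breaking a carbon-hydrogen bond in a methyl group would keep that barrier high too. The forecaster expected that channel 2 would have the lower barrier, and it guessed a definite size for the gap.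

The energies are the RGD1 data set's own, at B3LYP-D3/TZVP; the set assigned each saddle point to its reaction with a trained classifier and reports no path followed from any of them at a DFT level; bond orders and charges are ours, at B3LYP-D3(BJ)/def2-SVP on the data set's geometries. Energies are given in electronic energy at B3LYP-D3/TZVP in the gas phase, unless something else is named, and a barrier is counted from the separate reactants, each as the data set optimised it on its own. The blind forecast that channel 2 would have the lower barrier holds: the barrier in electronic energy at B3LYP-D3/TZVP in the gas phase (above the separate reactants, each as the data set optimised it on its own) on channel 2, 40.6 kcal/mol, is lower than that on channel 1, 62.5 kcal/mol. On the size of the gap: the blind forecast of 8.0 kcal/mol for the gap by which channel 2 would lie below the other, both barriers taken in electronic energy at B3LYP-D3/TZVP in the gas phase (above the separate reactants, each as the data set optimised it on its own), came out 13.9 kcal/mol too small.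

Next I want the geometries of the two saddle points. Charges are IAO charges and bond orders are Wiberg bond orders in the IAO basis, at B3LYP-D3(BJ)/def2-SVP on the data set's geometries. I take channel 1 now. Its ring of four reacting atoms shows C2-C4 at 2.02 Å and N3-C7 at 2.13 Å at the transition state of channel 1. I take channel 2 now. Its ring of six reacting atoms shows C4-H6 at 1.29 Å and C7-N3 at 2.28 Å and C6-H6 at 1.56 Å at the transition state of channel 2.

I put the two barriers side by side once more. The barrier in electronic energy at B3LYP-D3/TZVP in the gas phase (above the separate reactants, each as the data set optimised it on its own) of channel 2 lies 21.9 kcal/mol below that of channel 1. No winner is named among these channels: the data set holds further channels from this reactant that are not told here.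

What sets the two saddle points apart? I ask where each one sits between its reactants and its product. The transition state of channel 1 is early. The transition state of channel 2 is central.

Channel 2 has three labelled bonds to compare, and I use C7-N3 as my yardstick. Set against C4-H6: at the transition state of channel 2, C4-H6 is further along than C7-N3. At the transition state of channel 2, C7-N3 is less advanced than C6-H6.

One question remains, and it concerns the two sides of each reaction. The reaction energy in electronic energy at B3LYP-D3/TZVP in the gas phase (between the molecules of the two sides, each as the data set optimised it on its own) on channel 2, -1.8 kcal/mol, is lower than that on channel 1, 0.3 kcal/mol.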